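Let us start with what sits on the reacting atoms in `FC(F)[CH2:9][OH:1].FC(F)(F)[C:3](c1ccc(Br)cc1)=[O:2]>>FC(F)[CH:9]=[O:1].FC(F)(F)[C@H:3](c1ccc(Br)cc1)[OH:2]`. C9 carries a difluoromethyl group, the hydrogen H9, a second hydrogen and the oxygen O1, and O1 carries H1. C3 carries a trifluoromethyl group and a phenyl ring with bromine para to it, and is double-bonded to O2. Reading across the arrow, two bonds break, H9-C9 and O1-H1, and two form, H9-C3 and H1-O2. C9-O1 rises to a double bond, and C3-O2 drops to a single bond. As drawn, from left to right, this step is an uncatalysed transfer of two hydrogens from an alcohol to a carbonyl group.

How high is the barrier of this step? And when we say "the barrier", which number do we mean? One convention for the board: unless the sentence names something else, read every energy as electronic energy at ωB97M-V/def2-TZVP on geometries from B3LYP-D3(BJ)/def2-SVP in the gas phase and every barrier as measured from the separated molecules. On that footing the calculation finds a barrier that comes to 32.7 kcal/mol in electronic energy above the separated molecules at ωB97M-V/def2-TZVP//B3LYP-D3(BJ)/def2-SVP in the gas phase.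

Now we walk through the kinds of energy. Zero-point energy comes next, and we write down a barrier that comes to 29.0 kcal/mol in electronic energy with zero-point energy above the separated molecules at ωB97M-V/def2-TZVP//B3LYP-D3(BJ)/def2-SVP in the gas phase. The enthalpy of activation is the enthalpy difference between the transition state and the reactants, which includes vibrational and other thermal energy at a given temperature. For this saddle point we have a barrier that comes to 28.5 kcal/mol in enthalpy above the separated molecules at ωB97M-V/def2-TZVP//B3LYP-D3(BJ)/def2-SVP in the gas phase. Free energy follows, with a barrier that comes to 41.8 kcal/mol in free energy (harmonic, 1 atm) above the separated molecules at ωB97M-V/def2-TZVP//B3LYP-D3(BJ)/def2-SVP in the gas phase. Treating the low modes after Grimme, we get a barrier that comes to 43.1 kcal/mol in free energy (low modes after Grimme, 1 atm) above the separated molecules at ωB97M-V/def2-TZVP//B3LYP-D3(BJ)/def2-SVP in the gas phase. The standard state is the final setting. The harmonic treatment carries a barrier that comes to 39.9 kcal/mol in free energy (harmonic, 1 M) above the separated molecules at ωB97M-V/def2-TZVP//B3LYP-D3(BJ)/def2-SVP in the gas phase. The Grimme treatment carries a barrier that comes to 41.2 kcal/mol in free energy (low modes after Grimme, 1 M) above the separated molecules at ωB97M-V/def2-TZVP//B3LYP-D3(BJ)/def2-SVP in the gas phase.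

Up to here every count starts from the separated molecules. What happens if we start from the complex of the two partners, the minimum at the reactant end of the path? From that zero we write a barrier that comes to 39.5 kcal/mol in electronic energy above the complex of the two partners at ωB97M-V/def2-TZVP//B3LYP-D3(BJ)/def2-SVP in the gas phase. Beside it goes a barrier that comes to 36.4 kcal/mol in free energy (low modes after Grimme, 1 M) above the complex of the two partners at ωB97M-V/def2-TZVP//B3LYP-D3(BJ)/def2-SVP in the gas phase. How far apart do the two zeros lie? Counted from the complex of the two partners the barrier in electronic energy at B3LYP-D3(BJ)/def2-SVP in the gas phase is 10.8 kcal/mol higher than counted from the separated molecules. The depth of the complex is no sharp number here: in a double-zeta basis close partners borrow each other's basis functions, and that lowers both the complex and the transition state by a few kcal/mol against the separated molecules.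

Where does the step lead? We note a 10.3 kcal/mol reaction energy in electronic energy between the minima at the two ends of the path at B3LYP-D3(BJ)/def2-SVP in the gas phase. We also note an 8.2 kcal/mol reaction energy in electronic energy between the minima at the two ends of the path at ωB97M-V/def2-TZVP//B3LYP-D3(BJ)/def2-SVP in the gas phase.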